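`N[C:7](N)=[CH2:6].O=[CH:2][CH3:1]`

What happens to the atoms in this step, and how high is its barrier?

The ring in which the bonds change is made of four reacting atoms, C7, C6, C2 and C1, at the saddle point of `N[C:7](N)=[CH2:6].O=[CH:2][CH3:1]>>N[C:7](N)([CH2:6][CH:2]=O)[CH3:1]`. The steps of one class all share one pattern of changing bonds between the same elements; in this step two carbon-carbon bonds form, a carbon-carbon bond breaks and a carbon-carbon double bond becomes a single bond; the members are steps that start from two molecules, taken from a public data set and computed anew. The sorting looks at the changing bonds and at which of them share an atom, at nothing beyond in the molecules; the members hold up to 10 non-hydrogen atoms.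

Let us take the two molecules in turn. The alkene `[CH2:6]=[C:7](N)N` has two carbons: C7 carries two amino groups and is double-bonded to C6, a methylene end with two hydrogens. The other molecule, `[CH3:1][CH:2]=O`, is acetaldehyde: C2 is its aldehyde carbon, with a double bond to oxygen and one hydrogen, and C1 is its methyl carbon, bonded to C2. Among the reacting atoms, C7 is the one bonded to nitrogen and C2 the one bonded to oxygen, while C1 and C6 carry hydrogens alone beside their carbon neighbours.

Now the changes. C1-C2 breaks, which takes the methyl group off the aldehyde carbon. C7-C1 forms, a new bond from the amino-bearing carbon to the methyl carbon. C6-C2 forms, a new bond from the methylene end to the aldehyde carbon. C7-C6 drops to a single bond. In the product, `[CH3:1][C:7](N)(N)[CH2:6][CH:2]=O`, C7 bears two amino groups, the methyl carbon C1 and the methylene carbon C6, and C6 now links it to C2.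

One level throughout, B3LYP-D3(BJ)/def2-SVP, geometries and harmonic frequencies included; 298.15 K, ideal gases at 1 atm each; in this class two molecules meet at the saddle point; each barrier is taken from the separated molecules. Three terms lead from the electronic barrier to the free energy of activation: zero-point energy, thermal enthalpy, and minus the temperature times the entropy, each as a change. This step's barrier: 43.0 kcal/mol in electronic energy, 56.1 kcal/mol in free energy; the correction is +13.1 kcal/mol. Two molecules become one unit at the saddle point, so free motion turns into vibration: the entropy term alone comes to +13.0 kcal/mol. Four in five of 186 counted steps of the class show a correction from +12.2 kcal/mol to +15.2 kcal/mol, median +13.8 kcal/mol; this step's correction lies inside that range. A margin of 1.6 kcal/mol around the electronic barrier plus 13.8 kcal/mol took in at least four in five of these steps: keep it for a further step. On this step the rule predicts 56.8 kcal/mol, the calculation finds 56.1 kcal/mol, 0.7 kcal/mol away, inside the margin.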